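In the reaction drawn as `CC(C)=[S:5].Clc1ccc([C:3](=[O:7])[O:6][OH:9])cc1>>CC(C)=[S:5]=[O:9].Clc1ccc([C:3]([OH:7])=[O:6])cc1`, S5 is doubly bonded to a carbon that bears two methyl groups. On the partner, O9 is the terminal oxygen of the peroxy group, bonded to O6 and to H9. Both O6 and O7 sit on C3, and C3 in turn sits on a benzene ring that carries chlorine para to it. As drawn, from left to right, this step is an oxidation of a thiocarbonyl compound at sulfur to a sulfine (a thiocarbonyl oxide) by a peracid. The drawing alone settles which bonds are at stake. S5-O9 forms and H9-O7 forms, while O9-H9 breaks and O9-O6 breaks. On the acid side, O6-C3 rises to a double bond and C3-O7 drops to a single bond.

What the structures do not show is how these changes are arranged in time, and on that a forecaster worked from the drawing alone. The forecaster reasoned that sulfur was a very good nucleophile toward peroxide oxygen, and it inferred its figure for the barrier from that. The forecaster pictured the attack of S5 on O9 as the driving motion. The forecaster expected the proton to pass from O9 to O7 once O9 was bound to sulfur, so S5-O9 should change before O9-H9. The forecaster concluded that the path would run in two stages. The forecaster argued that an exothermic attack by a soft nucleophile should give an early transition state.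

The discussion now turns to the computed path. Unless something else is named, an energy here is an electronic energy at B3LYP-D3(BJ)/def2-SVP in the gas phase, and a barrier is counted from the complex of the two partners. The charges are IAO charges and the bond orders are of Wiberg's kind, in the IAO basis. The atoms to watch are those around O9, and the account opens with them: 3% into the stretch of the path in which the bonds change, the electronic energy at B3LYP-D3(BJ)/def2-SVP in the gas phase stands at 9.4 kcal/mol above the complex of the two partners; S5-O9 is 2.55 Å long (bond order 0.10), H9-O7 is 1.80 Å long (0.09), O9-H9 is 0.99 Å long (0.75), O9-O6 is 1.49 Å long (0.88).

Where does the transition state lie? The transition state lies at 37% of the stretch of the path in which the bonds change. The atoms S5, O9 and O6 come back into view at that point, where 37% into the stretch of the path in which the bonds change, the electronic energy at B3LYP-D3(BJ)/def2-SVP in the gas phase stands at 14.5 kcal/mol above the complex of the two partners; S5-O9 is 2.20 Å long (bond order 0.43), H9-O7 is 1.71 Å long (0.12), O9-H9 is 1.00 Å long (0.73), O9-O6 is 1.80 Å long (0.54).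

How high is the barrier? The calculation arrives at a 20.7 kcal/mol barrier in electronic energy above the complex of the two partners at ωB97M-V/def2-TZVP//B3LYP-D3(BJ)/def2-SVP in the gas phase. Beside it stands a 14.5 kcal/mol barrier in electronic energy above the complex of the two partners at B3LYP-D3(BJ)/def2-SVP in the gas phase. The blind forecast of 11.0 kcal/mol for the barrier in electronic energy above the complex of the two partners at B3LYP-D3(BJ)/def2-SVP in the gas phase came out 3.5 kcal/mol too low.

As to the position of this saddle point on the way, the blind forecast that the transition state would be early holds: the four forming and breaking bonds have made 25% of their change in bond order at the transition state, on average: by that measure (under 40% early, over 60% late) it is early; where it lies on the way, in per cent of the stretch, is another measure.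

Do the bonds change together or one after the other? The blind forecast that the path would run in two stages does not hold: along the path the bonds change in one stage. For the pair S5-O9 and O9-H9, the forecast that S5-O9 would change before O9-H9 along the path holds: along the path O9-H9 lags behind S5-O9. Turning to the proton, along the path H9-O7 and O9-H9 change together. In figures, H9-O7 is half changed at 88% of the stretch of the path in which the bonds change, and O9-H9 is half changed at 91% of that stretch.

At 37% of the stretch of the path in which the bonds change the path is not yet at its end: the energy there lies 63.4 kcal/mol above the minimum at the product end of the path. The step as a whole carries a reaction energy in electronic energy between the minima at the two ends of the path at B3LYP-D3(BJ)/def2-SVP in the gas phase that comes to -48.9 kcal/mol. Oxidised sulfur needs a larger basis than def2-SVP. With the geometries unchanged, a better level, ωB97M-V/def2-TZVP, gives this step a reaction energy of -59.3 kcal/mol.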